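I begin with the drawing: `c1ccc([N+:9](=[CH2:7])[O-:5])cc1.C/[CH:1]=[CH:8]\C=O>>C[C@H:1]1[O:5][N:9](c2ccccc2)[CH2:7][C@H:8]1C=O`. The forecaster reasoned on first sight that the molecule with the charged nitrogen would be the electron-rich one of the two. The step drawn here, read from left to right, is a 1,3-dipolar cycloaddition of a nitrone to an alkene. Partner A is `[CH2:7]=[N+:9]([O-:5])c1ccccc1`, which bears O5, C7 and N9, and partner B is `C/[CH:1]=[CH:8]\C=O`, which bears C1 and C8.

I read the atoms before anything else. C7 is a methylene end, double-bonded to N9. N9 carries the positive charge, the phenyl ring and O5. O5 carries the negative charge. In partner B, C1 bears the methyl group and C8 bears the formyl group. C1 and C8 share the double bond, and the drawing has the two groups cis. C7-C8 forms. O5-C1 forms. That closes a ring of five atoms: O5, N9, C7, C8 and C1. C7-N9 drops to a single bond. C8-C1 drops to a single bond. In the product N9 still has its phenyl ring, C1 its methyl group and C8 its formyl group. That much is plain from the structures.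

I follow the forecast to its end before I look at any number. The forecaster reasoned that partner A would donate into the empty orbital of partner B. It mistakenly thought that this orbital would be concentrated at C8, whereas the formyl group makes it larger at C1, the β carbon. The forecaster concluded that C7 should reach C8 first. It expected C7-C8 to be considerably more advanced than O5-C1 at the transition state. The forecaster assumed that the methyl group on C1 would make that end less electrophilic and would delay O5-C1 further. So the forecaster pictured a partial but well-developed C7-C8 bond, and it expected a lagging O5-C1 bond. The forecaster judged that the formyl group would activate the alkene of partner B. The forecaster argued that the cis alkene would pay some price as C1 and C8 pyramidalized. It reasoned that the barrier should be counted from the complex of the two partners. The forecaster concluded that bond formation and the loss of planarity at the reacting carbons would make the transition state central.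

Now the calculation. The saddle point on this path is exo, with the formyl group s-trans to the reacting double bond beside it, and it has a single imaginary frequency of 353i cm-1. How long is the carbon-carbon contact there? The optimised structure has C7-C8 measuring 2.25 Å at the transition state. The forecast of 2.12 Å for C7-C8 proved 0.13 Å too short, which counts as a hit. And the contact between oxygen and carbon? The same structure has O5-C1 measuring 2.06 Å. The forecast of 2.38 Å for O5-C1 proved 0.32 Å too long. The finished ring has C7-C8 measuring 1.55 Å at the product end of the path and O5-C1 measuring 1.43 Å.

How far have the new bonds come? I need a yardstick for that. Bond orders are Wiberg bond orders in the IAO basis and charges are IAO charges, at B3LYP-D3(BJ)/def2-SVP. The saddle point shows C7-C8 with a bond order of 0.32 at the transition state and O5-C1 with a bond order of 0.36. C7-C8 has covered 33% of the way to its product bond order, and O5-C1 has covered 38% of the way to its product bond order. On average the two forming bonds stand at 35% of their change in bond order. The blind forecast that the transition state would be central does not hold: the saddle point is early.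

I stay with the two new bonds for a moment. At the transition state, O5-C1 and C7-C8 are about equally far along. The forecast that C7-C8 would be considerably more advanced than O5-C1 does not hold. Along the path O5-C1 and C7-C8 change together, and the path has a single stage. Of the stretching of the two forming bonds in the imaginary mode, C7-C8 makes up 62%. I check the bonds inside the two molecules as well: C7-N9 with a bond order of 1.38 at the transition state, N9-O5 with a bond order of 1.18 and C8-C1 with a bond order of 1.43. Charge is the remaining item of the structure. Partner A has given up 0.04 e of charge at the transition state, and partner B has taken up 0.04 e of charge at the transition state.

Now I turn to energy. The level is ωB97M-V/def2-TZVP//B3LYP-D3(BJ)/def2-SVP in the gas phase, the energies are given in electronic energy and a barrier is counted from the complex of the two partners, unless something else is named. Reaching the saddle point takes an electronic distortion energy of partner A of 10.7 kcal/mol at B3LYP-D3(BJ)/def2-SVP in the gas phase. The other molecule shows an electronic distortion energy of partner B of 8.0 kcal/mol at B3LYP-D3(BJ)/def2-SVP in the gas phase. Against these stands an electronic interaction energy of -18.3 kcal/mol between the two distorted partners at the transition state at B3LYP-D3(BJ)/def2-SVP in the gas phase. Over the whole path I find a reaction energy that comes to -28.9 kcal/mol between the minima at the two ends of the path, in electronic energy at ωB97M-V/def2-TZVP//B3LYP-D3(BJ)/def2-SVP in the gas phase. How high is the climb? Level after level on the same structures (the saddle point and the minima on both sides, from B3LYP-D3(BJ)/def2-SVP), the barrier in electronic energy above the complex of the two partners in the gas phase reads 11.5 kcal/mol at B3LYP-D3(BJ)/def2-SVP, 14.3 kcal/mol at ωB97X-D/6-311+G(d,p), 13.3 kcal/mol at ωB97X-D/def2-SVP, 14.9 kcal/mol at ωB97X-D/def2-TZVP and 13.4 kcal/mol at ωB97M-V/def2-TZVP. The blind forecast of 15.5 kcal/mol for the barrier in electronic energy above the complex of the two partners at ωB97M-V/def2-TZVP//B3LYP-D3(BJ)/def2-SVP in the gas phase proved 2.1 kcal/mol too high.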